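How far along its path does the saddle point of this step lie, and does the step go with others of its class?

Let us start with the groups that sit on and next to the reacting atoms, all of which can be read off the drawing: `C[C:1](=O)[C@@:5]1(C)[CH:6]=[CH:8][C:4](c2ccccn2)=[CH:7]1>>C[C:1](=O)[C@H:7]1[C:5](C)=[CH:6][CH:8]=[C:4]1c1ccccn1`. On the left, C1 is the carbonyl carbon of an acetyl group: it bears a methyl group and its oxygen, and it is joined to C5. C5 is a ring carbon that also bears a methyl group, which gives it four carbon neighbours: C1, that methyl carbon, C6 and C7. C7 bears one hydrogen and stands between C5 and C4. C4 carries a pyridine ring, attached through the carbon next to the ring nitrogen. C6 and C8 each bear one hydrogen. The ring of the reactant has five carbons, in the order C5, C6, C8, C4, C7, and its double bonds are C6-C8 and C4-C7.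

As drawn, from left to right, this step is a [1,5]-sigmatropic shift of an acyl group around a cyclopentadiene ring.

Now follow the atoms one by one. C1-C7 forms and C1-C5 breaks, so the acetyl group leaves C5 and comes to stand on C7, the ring neighbour of C5. The methyl group stays on C5, the pyridine ring stays on C4, and the hydrogen stays on C7. The double bonds of the ring change places as well. C5-C6 rises to a double bond, and C4-C8 rises to a double bond. C7-C4 drops to a single bond, and C8-C6 drops to a single bond. That gives the product, `C[C:1](=O)[C@H:7]1[C:5](C)=[CH:6][CH:8]=[C:4]1c1ccccn1`. In it, C7 carries the acetyl group and a hydrogen and stands between C5 and C4. C5 has three carbon neighbours: its methyl carbon, C6 and C7. C4 bears the pyridine ring and is doubly bonded to C8. No atom enters or leaves, and the reactant and the product are isomers. The methyl group and the oxygen of the acetyl group are on C1 on both sides of the arrow.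

A bond's progress is the share made of its change in Wiberg bond order from end to end of the path; the energies, electronic, in the gas phase, at B3LYP-D3(BJ)/def2-SVP, count from the minimum at the reactant end of the path. The step has a barrier of 17.7 kcal/mol and a reaction energy of -5.9 kcal/mol. The saddle point has C1-C7 at 1.93 Å (bond order 0.41) and C1-C5 at 1.91 Å (bond order 0.43). At the saddle point the two forming and breaking bonds have come 48% of their way on the mean; its class, 97 steps computed alike, has a median of 50%, with eight of ten from 48% to 52%: this step lies at the lower edge of that span, within a point of its end. These steps split at their median reaction energy, -1.7 kcal/mol: the half with the lower reaction energies has its saddle points at a median of 49%, the other half at 50%: within a point of each other: in this class the two halves do not part; this step is of the half with the lower reaction energies. The 116 classes computed alike, cut in three by their median reaction energies: in the most downhill third (-107.7 kcal/mol to -31.9 kcal/mol) the classes' saddle points lie at a median of 27%, in the middle third at 40%, in the third at the uphill end (-6.0 kcal/mol to +37.8 kcal/mol) at 51%; this step's class, at -1.7 kcal/mol, is of the last third; for related steps textbooks know this direction, the more downhill the earlier the saddle point, as the Hammond postulate. On a next step of this step's class allow for 2 points to either side of the class's median: eight of ten or more of its steps lie within that.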